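`C1CC1[N+:8]([BH3-:6])=[CH2:2]`

The bond H6-C2 has to be made and the bond B6-H6 has to be broken in `C1CC1[N+:8]([BH3-:6])=[CH2:2]>>C1CC1[N:8]([BH2:6])[CH3:2]`. On the left, N8 is bound to three neighbours: B6, C2 and a ring carbon. C2-N8 is drawn as a double bond, N8 bears a formal positive charge and B6 bears a formal negative one. B6 holds three hydrogens, and H6 is one of them, while C2 holds two. On the right, both formal charges are gone and C2-N8 is drawn as a single bond. C2 now holds three hydrogens, with the former H6 among them, and B6 holds two. B6-N8 is drawn as a single bond on both sides. The three-membered carbon ring is drawn the same on both sides and carries no label on its atoms.

As drawn, from left to right, this step is a hydride shift from boron to carbon in the Lewis adduct of a borane and an imine. The step starts from the Lewis adduct of the borane and the imine, and the B-N bond stays; the saddle point and the path are computed here for that adduct alone, in the gas phase.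

Two conventions apply from here on. What follows is electronic energy at B3LYP-D3(BJ)/def2-SVP in the gas phase, with each barrier counted from the minimum at the reactant end of the path, wherever nothing else is named. The bond orders are of Wiberg's kind, in the IAO basis and the charges are IAO charges.

To get from the left structure to the right one, H6 has to leave B6 and reach C2, and both of these atoms are attached to N8. How high is the barrier on that way? The calculation gives a barrier of 29.4 kcal/mol in electronic energy above the minimum at the reactant end of the path at B3LYP-D3(BJ)/def2-SVP in the gas phase. Beside it stands a barrier of 27.9 kcal/mol in electronic energy above the minimum at the reactant end of the path at ωB97M-V/def2-TZVP//B3LYP-D3(BJ)/def2-SVP in the gas phase.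

A barrier has a place as well as a height. Where does the transition state lie on the path? 15% of the stretch of the path in which the bonds change lies before the transition state. Judged by how far the bond changes have come at the transition state, 12% on average (under 40% early, over 60% late), the transition state is early; the per cent of the stretch says where it lies on the way, which is another measure. As for the shape of the profile, the path runs in one stage.

The two bonds at H6 are the ones to watch from here: H6-C2 and B6-H6. What lengths and bond orders do they have at a point on the stretch? Once 24% of the stretch of the path in which the bonds change lies behind, the electronic energy at B3LYP-D3(BJ)/def2-SVP in the gas phase has come to 29.1 kcal/mol above the minimum at the reactant end of the path; H6-C2 measures 1.90 Å (bond order 0.12), B6-H6 measures 1.26 Å (0.76).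

The next point looks at H6-C2 and B6-H6 again. What are their lengths and orders there? Once 76% of that stretch lies behind, the energy has come to 9.7 kcal/mol; H6-C2 measures 1.14 Å (bond order 0.77), B6-H6 measures 1.71 Å (0.13).

The path goes on beyond the point at 76% of that stretch: the energy there is still 39.0 kcal/mol above the minimum at the product end of the path. The step as a whole has a reaction energy that comes to -29.3 kcal/mol in electronic energy between the minima at the two ends of the path at B3LYP-D3(BJ)/def2-SVP in the gas phase.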